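`C/[N:1]=[N+:5](\C)[N-:6]C1CCC1.[CH:4]#[CH:9]`

Five atoms make the ring in which the bonds change: N1, N5, N6, C9 and C4. I write the step out: `C/[N:1]=[N+:5](\C)[N-:6]C1CCC1.[CH:4]#[CH:9]>>C[N:1]1[N:5](C)[N:6](C2CCC2)[CH:9]=[CH:4]1`. As drawn, from left to right, this step is a 1,3-dipolar cycloaddition of an azimine to an alkyne.

Now I read the drawing. The three nitrogens form a chain. N1 carries a methyl group, N5 carries a methyl group and a formal plus charge, and N6 carries a cyclobutyl group and a formal minus charge. The other partner is bare: C4 and C9 each hold one hydrogen. Two bonds form, N1-C4 and N6-C9. N5 stands in the middle of the chain and takes no new bond. N1-N5 is drawn double on the left and drops to a single bond on the right. C4-C9 is drawn triple on the left and double on the right. The formal charges are gone in the product, and the new ring holds three nitrogens in a row.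

That settles the bonds. The energy is still open. How high is the barrier? From where do I count it? What becomes of the number when I keep the structures and change the method? Where does the step lead?

I fix the convention at once: what follows is electronic energy at ωB97M-V/def2-TZVP on geometries from B3LYP-D3(BJ)/def2-SVP in the gas phase wherever nothing else is named, with each barrier counted from the separated molecules. The saddle point has a 17.4 kcal/mol barrier in electronic energy above the separated molecules at ωB97M-V/def2-TZVP//B3LYP-D3(BJ)/def2-SVP in the gas phase.

The two partners can also sit together in a complex, and that complex is a starting point of its own. Taken from that complex, the saddle point has a 21.3 kcal/mol barrier in electronic energy above the complex of the two partners at ωB97M-V/def2-TZVP//B3LYP-D3(BJ)/def2-SVP in the gas phase.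

I ask the same question on the footing of the geometries themselves. Counted from the complex of the two partners the barrier in electronic energy at B3LYP-D3(BJ)/def2-SVP in the gas phase is 5.0 kcal/mol higher than counted from the separated molecules. Keep basis-set superposition in mind: with a double-zeta basis, partners that sit close use each other's basis functions, so the complex and the saddle point both come out a few kcal/mol too low relative to the separated molecules.

That closes the matter of the starting point. Now I hold the structures still and swap the method. On the geometries optimised at B3LYP-D3(BJ)/def2-SVP, the saddle point's and those of the minima on both sides, the barrier in electronic energy above the separated molecules in the gas phase comes to 13.1 kcal/mol at B3LYP-D3(BJ)/def2-SVP, 18.8 kcal/mol at B3LYP/6-31G(d), 11.4 kcal/mol at PBE0-D3(BJ)/def2-SVP, 19.5 kcal/mol at ωB97X-D/def2-TZVP and 17.4 kcal/mol at ωB97M-V/def2-TZVP.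

I set each of these against the value from the geometry's own method, one at a time. I begin with the first comparison: in electronic energy in the gas phase, the change from B3LYP-D3(BJ)/def2-SVP to B3LYP/6-31G(d)//B3LYP-D3(BJ)/def2-SVP raises the barrier, counted from the separated molecules, by 5.7 kcal/mol. Then the second: in electronic energy in the gas phase, the change from B3LYP-D3(BJ)/def2-SVP to PBE0-D3(BJ)/def2-SVP//B3LYP-D3(BJ)/def2-SVP lowers the barrier, counted from the separated molecules, by 1.7 kcal/mol. And the third: in electronic energy in the gas phase, the change from B3LYP-D3(BJ)/def2-SVP to ωB97X-D/def2-TZVP//B3LYP-D3(BJ)/def2-SVP raises the barrier, counted from the separated molecules, by 6.4 kcal/mol.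

One question remains, and it concerns the far end of the path. Where does the step lead?

The step has a reaction energy in electronic energy between the minima at the two ends of the path at B3LYP-D3(BJ)/def2-SVP in the gas phase that comes to -44.1 kcal/mol. It also has a reaction energy in electronic energy between the minima at the two ends of the path at ωB97M-V/def2-TZVP//B3LYP-D3(BJ)/def2-SVP in the gas phase that comes to -44.7 kcal/mol.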